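Can you walk me through this step atom by atom, and tell me what the calculation makes of it?

Gladly, and we start from the drawing, `COC(=O)[C:7](C#N)=[N+:5]=[N-:8].FC(F)(F)[C:9]#[N:2]>>COC(=O)[C@:7]1(C#N)[N:5]=[N:8][N:2]=[C:9]1C(F)(F)F`.

As drawn, from left to right, this step is a 1,3-dipolar cycloaddition of a diazo compound to a cyano group.

Look first at the groups on the reacting atoms. The diazo compound stands on the left. Its carbon, C7, carries a methyl ester group and a cyano group, and a double bond joins it to N5. N5 bears a formal positive charge and is bonded to the terminal nitrogen, N8, which bears a formal negative charge. In the partner on the right, C9 carries a trifluoromethyl group and a triple bond to N2; these two atoms are the cyano group that reacts.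

The product side holds one molecule, a ring of five atoms: two carbons and three nitrogens. Two new bonds close it. C7-C9 forms between the diazo carbon and the carbon of the reacting cyano group. N8-N2 forms between the terminal nitrogen and the nitrogen of that cyano group. C7-N5 drops to a single bond. C9-N2, drawn triple on the left, is drawn double in the ring. No atom leaves, and no bond is gone altogether. The formal charges on N5 and N8 are absent from the drawn product. The two ring carbons are neighbours, with the ester and cyano groups on C7 next to the trifluoromethyl group on C9. C7 has four different substituents and is drawn with one definite configuration.

Both levels are run on one set of geometries, from B3LYP-D3(BJ)/def2-SVP; a reaction energy is the difference between the separate, relaxed molecules of the two sides; the energies are electronic, in the gas phase.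

From B3LYP/def2-SVP to B3LYP-D3(BJ)/def2-SVP this step's reaction energy goes from 8.2 kcal/mol to 1.2 kcal/mol: the reaction energy shifts by -7.0 kcal/mol.

Over 64 counted steps of this class, the shift has its median at -6.6 kcal/mol; -8.6 kcal/mol to -5.0 kcal/mol holds eight of ten; this step is not among those counted; it lies inside that span.

On a further step of the class, take 6.6 kcal/mol off the value at B3LYP/def2-SVP, and the result estimates that step's reaction energy at B3LYP-D3(BJ)/def2-SVP, usually to within 2.0 kcal/mol, that span's farthest reach from its median; it is the shift's spread that the margin measures: how near either level comes to the true value is another matter.

Applied to this step, the rule turns 8.2 kcal/mol into 1.6 kcal/mol (less 6.6 kcal/mol); the calculation at B3LYP-D3(BJ)/def2-SVP has 1.2 kcal/mol; the difference, 0.4 kcal/mol, is inside the margin; without the median shift the two values lie 7.0 kcal/mol apart.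

How often such an estimate holds was counted on some computed cases of the class; for further cases it may hold less often.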